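How does the addition to the bromoquinone change when the methoxy group on the diene is swapped for a trifluoromethyl group?

One group is swapped and nothing else: the diene is `[CH2:4]=[CH:3]/[CH:1]=[CH:9]/OC` in one member and `[CH2:4]=[CH:3]/[CH:1]=[CH:9]/C(F)(F)F` in the other, and the partner `O=C1C=CC(=O)[C:2](Br)=[CH:6]1` stays as it is. Look at where that group sits. It stands on C9, an end of the diene, and C9 gains a bond in this step: C9-C2 forms there, and C4-C6 forms at the other end of the diene. At the transition state, exo in both members, the reacting atoms make a ring of six atoms. The substituent therefore stands directly on a reacting atom. Two questions are open. How high is the barrier in each member? And what happens at each of the two new bonds?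

A word on the energies: unless something else is named, an energy here is an electronic energy at ωB97M-V/def2-TZVP on geometries from B3LYP-D3(BJ)/def2-SVP in the gas phase, and a barrier is counted from the separated molecules. In the calculation, going from the methoxy member to the trifluoromethyl member raises the barrier in electronic energy above the separated molecules at ωB97M-V/def2-TZVP//B3LYP-D3(BJ)/def2-SVP in the gas phase by 6.8 kcal/mol, from 13.2 kcal/mol to 20.0 kcal/mol.

Now the transition states. The bond to look at now is C9-C2, the one that forms on the carbon carrying the group. How long is it in each member? C9-C2 at the transition state of the trifluoromethyl member, 2.46 Å, is shorter than that bond at the transition state of the methoxy member, 2.70 Å. One convention for what comes next: by bond order is meant the Wiberg bond order in the IAO basis, at B3LYP-D3(BJ)/def2-SVP. How far has C9-C2 come? The share of its change in bond order that C9-C2 has made at the transition state of the methoxy member, 16%, is smaller than that at the transition state of the trifluoromethyl member, 28%.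

Then C4-C6, at the other end of the diene. C4-C6 at the transition state of the methoxy member, 1.98 Å, is shorter than that bond at the transition state of the trifluoromethyl member, 2.06 Å. For its progress, C4-C6 has covered 52% of the way to its product bond order at the transition state of the methoxy member, and C4-C6 has covered 47% of the way to its product bond order at the transition state of the trifluoromethyl member.

Which of the two new bonds has come further within each member? At the transition state of the methoxy member, C4-C6 is further along than C9-C2, and C4-C6 is further along than C9-C2 at the transition state of the trifluoromethyl member. As for the place on the path, the transition state is early in both members.

And where does the step end? In the calculation, the reaction energy in electronic energy between the separate, relaxed molecules of the two sides at ωB97M-V/def2-TZVP//B3LYP-D3(BJ)/def2-SVP in the gas phase for the trifluoromethyl member, -41.8 kcal/mol, is lower than that for the methoxy member, -39.5 kcal/mol.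

Does the C9-C2 distance at the transition state go along with the barrier here?

In this pair the lower barrier in electronic energy above the separated molecules at ωB97M-V/def2-TZVP//B3LYP-D3(BJ)/def2-SVP in the gas phase goes with the longer C9-C2 distance at the transition state.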